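`C/C(=[C-:9]\N)[N+:4](C)(C)[CH3:5]`

Two bonds are on the board today: C5-C9 has to be made and C5-N4 has to be broken, and this is the reaction as drawn: `C/C(=[C-:9]\N)[N+:4](C)(C)[CH3:5]>>C/C(=[C:9](\N)[CH3:5])[N:4](C)C`. Let us read the left side slowly. In `C/C(=[C-:9]\N)[N+:4](C)(C)[CH3:5]` we have a carbon-carbon double bond. One of its carbons is C9, which carries an amino group and a formal negative charge. The other alkene carbon carries a methyl group and N4. N4 carries a formal positive charge and three methyl groups, and C5 is the carbon of one of those three. The two formal charges cancel, so the molecule as a whole is neutral.

Now the right side. In `[CH3:5]/[C:9](N)=C(/C)[N:4](C)C` neither N4 nor C9 carries a formal charge. N4 keeps two methyl groups and stays on its alkene carbon. C9 holds the amino group and C5, which is now a methyl group on carbon. The double bond is drawn between the same two carbons on both sides. So one methyl group changes its host: it leaves N4 and arrives on C9, two atoms that are both bonded to the same alkene carbon.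

We have a few things to ask, and we leave each of them open until we get there. Where on the path does the transition state lie? How high is it? Does an intermediate stand between the two sides, or does one climb carry the whole change? And what do C5-C9 and C5-N4 look like once we have passed the saddle point?

Let us fix our terms before we walk. What follows is electronic energy at B3LYP-D3(BJ)/def2-SVP in the gas phase wherever nothing else is named, with each barrier counted from the minimum at the reactant end of the path. Bond orders are Wiberg bond orders in the IAO basis.

We start with the place of the saddle point. In the calculation, the transition state lies at 37% of the stretch of the path in which the bonds change, and judged by how far the bond changes have come, the transition state is central. Let us stop there and look at C5 with its two partners, N4 and C9. 37% into the stretch of the path in which the bonds change, the electronic energy at B3LYP-D3(BJ)/def2-SVP in the gas phase stands at 30.8 kcal/mol above the minimum at the reactant end of the path; C5-C9 is 2.34 Å long (bond order 0.45), C5-N4 is 2.01 Å long (0.46).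

What does that height come to as a barrier? The computed climb to this saddle point comes out as a barrier of 30.8 kcal/mol in electronic energy above the minimum at the reactant end of the path at B3LYP-D3(BJ)/def2-SVP in the gas phase. Beside it stands a barrier of 37.5 kcal/mol in electronic energy above the minimum at the reactant end of the path at ωB97M-V/def2-TZVP//B3LYP-D3(BJ)/def2-SVP in the gas phase.

Now the question of an intermediate. The path runs in one stage.

We walk on past the saddle point to one further place on the board, and we look again at the same two distances around C5. 98% into the stretch of the path in which the bonds change, the electronic energy at B3LYP-D3(BJ)/def2-SVP in the gas phase stands at 15.0 kcal/mol below the minimum at the reactant end of the path; C5-C9 is 1.92 Å long (bond order 0.93), C5-N4 is 2.44 Å long (0.02). The point at 98% of that stretch is not the path's end: its energy stands 53.5 kcal/mol above the minimum at the product end of the path. The whole step has a reaction energy of -68.5 kcal/mol in electronic energy between the minima at the two ends of the path at B3LYP-D3(BJ)/def2-SVP in the gas phase.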